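Which bonds have to be made and broken in `CC[S@@:6](=O)[O:4][CH2:5][C:7]#[C:3]c1ccccc1OC>>CC[S:6](=O)(=[O:4])[C:3](c1ccccc1OC)=[C:7]=[CH2:5]`? C3-S6 has to be made, and C5-O4 has to be broken. The step drawn here, read from left to right, is a [2,3] rearrangement of a propargyl sulfinate to an allenyl sulfone.

What do you find in the reactant? Start at S6: it carries an ethyl group, a doubly bonded oxygen and the singly bonded O4, and it is drawn with a defined configuration. O4 is bonded to the methylene carbon C5, C5 is bonded to the alkyne carbon C7, and C7 is triple-bonded to C3. What sits on C3? A benzene ring, with a methoxy group on the ring carbon next to the one that holds C3.

Now read across to the product, and you will see three further bonds change. C7-C5 rises to a double bond, and C5 is a terminal methylene carbon in the product. C3-C7, a triple bond on the left, is a double bond on the right, and C7 carries two double bonds and no substituent. O4-S6 rises to a double bond. What does S6 hold on the right? You count an ethyl group, two doubly bonded oxygens and C3, and the drawing gives it no configuration mark. And the saddle point? There the reacting atoms S6, O4, C5, C7 and C3 form a ring of five atoms.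

Every barrier is taken from the reactant at its lowest located minimum; the structures are the gas-phase ones throughout, and a solvent model is laid on them in single-point calculations; one level serves throughout, B3LYP-D3(BJ)/def2-SVP, and the energies are electronic. In the gas phase this step's barrier is 33.7 kcal/mol; in a conductor-like polarizable continuum model of acetonitrile it is 31.8 kcal/mol; that makes a shift of -1.9 kcal/mol. With 85 steps of this class counted, the same change of medium shifts the barrier by -1.9 kcal/mol in the median, and by -3.0 kcal/mol to -1.3 kcal/mol in eight of ten; this step is one of the counted; it lies within that span. When a further step of the class is taken up, the barrier in the conductor-like model of acetonitrile is estimated as the one in the gas phase less 1.9 kcal/mol, in most cases within 1.1 kcal/mol (so far does the span reach from its median); the margin is on the shift alone, not on how true the continuum model is; at 1.1 kcal/mol the margin is over half of the median's 1.9 kcal/mol: the rule says which way the barrier shifts rather than how far. For the step at hand, 33.7 kcal/mol less 1.9 kcal/mol gives 31.8 kcal/mol, the very value computed in the conductor-like model of acetonitrile, to the tenth; with nothing taken off the gap would be 1.9 kcal/mol.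

How often such an estimate holds was counted on some computed cases of the class; for further cases it may hold less often.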